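`FC(F)(F)/[CH:7]=[CH:9]/[CH:4]=[CH2:8].O=C1C=CC(=O)[CH:3]=[C:2]1F`

The trifluoromethyl group sits on C7, one end of the diene, while the other end, C8, is a bare methylene end. In the ring partner the fluorine sits on C2, its neighbour C3 carries a hydrogen, and each of these two carbons is joined to a carbonyl carbon. The step is drawn as `FC(F)(F)/[CH:7]=[CH:9]/[CH:4]=[CH2:8].O=C1C=CC(=O)[CH:3]=[C:2]1F>>O=C1C=CC(=O)[C@H:3]2[C@@H:7](C(F)(F)F)[CH:9]=[CH:4][CH2:8][C@@:2]12F`. The step drawn here, read from left to right, is a Diels-Alder reaction. C8-C2 forms and C7-C3 forms, closing a new six-membered ring. C4-C9 rises to a double bond. C8-C4 drops to a single bond, C9-C7 drops to a single bond, and C2-C3 drops to a single bond.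

From the structures one would expect the double bond of the quinone to be strongly electron-poor. The forecaster reasoned that the two flanking carbonyl groups and the fluorine would pull density away from it. The forecaster reasoned that the trifluoromethyl group would weaken the diene's ability to donate electrons. It concluded that the usual donor-acceptor pairing would be largely missing. A barrier noticeably above that of a plain butadiene adding to a quinone was therefore expected. For the energy of the reaction, the exchange of two double-bond links for two new single bonds should run downhill. The forecaster thought that lost conjugation in the quinone would take back some of that gain.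

The reacting atoms pass through an endo transition state. For the numbers that follow, unless something else is named, barriers are counted from the separated molecules and given in electronic energy, in the gas phase, at ωB97M-V/def2-TZVP//B3LYP-D3(BJ)/def2-SVP. The calculation gives the step a barrier of 18.5 kcal/mol at ωB97M-V/def2-TZVP//B3LYP-D3(BJ)/def2-SVP in the gas phase, in electronic energy, above the separated molecules. For this quantity, the blind forecast of 22.0 kcal/mol for the barrier in electronic energy above the separated molecules at ωB97M-V/def2-TZVP//B3LYP-D3(BJ)/def2-SVP in the gas phase was 3.5 kcal/mol too high.

The first correction yields a barrier of 20.0 kcal/mol at ωB97M-V/def2-TZVP//B3LYP-D3(BJ)/def2-SVP in the gas phase, in electronic energy with zero-point energy, above the separated molecules. The next kind of energy yields a barrier of 19.2 kcal/mol at ωB97M-V/def2-TZVP//B3LYP-D3(BJ)/def2-SVP in the gas phase, in enthalpy, above the separated molecules. The quantity that enters the rate of a step compares the saddle point with where the step starts, thermal motion included, at a given temperature. Its first value is a barrier of 34.5 kcal/mol at ωB97M-V/def2-TZVP//B3LYP-D3(BJ)/def2-SVP in the gas phase, in free energy (harmonic, 1 atm), above the separated molecules. The treatment of the low modes leads to a barrier of 35.0 kcal/mol at ωB97M-V/def2-TZVP//B3LYP-D3(BJ)/def2-SVP in the gas phase, in free energy (low modes after Grimme, 1 atm), above the separated molecules. The other standard state brings a barrier of 32.6 kcal/mol at ωB97M-V/def2-TZVP//B3LYP-D3(BJ)/def2-SVP in the gas phase, in free energy (harmonic, 1 M), above the separated molecules. With both choices made, the step stands at a barrier of 33.1 kcal/mol at ωB97M-V/def2-TZVP//B3LYP-D3(BJ)/def2-SVP in the gas phase, in free energy (low modes after Grimme, 1 M), above the separated molecules.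

The count may also begin at the minimum that the two partners form on meeting. From there the step has a barrier of 21.3 kcal/mol at ωB97M-V/def2-TZVP//B3LYP-D3(BJ)/def2-SVP in the gas phase, in electronic energy, above the complex of the two partners. The free energy from that zero comes to a barrier of 25.7 kcal/mol at ωB97M-V/def2-TZVP//B3LYP-D3(BJ)/def2-SVP in the gas phase, in free energy (harmonic, 1 M), above the complex of the two partners.

Last comes the destination of the step. The path has a reaction energy of -38.6 kcal/mol at ωB97M-V/def2-TZVP//B3LYP-D3(BJ)/def2-SVP in the gas phase, in electronic energy, between the minima at the two ends of the path. The path also shows a reaction energy of -34.0 kcal/mol at B3LYP-D3(BJ)/def2-SVP in the gas phase, in electronic energy, between the minima at the two ends of the path. The step has a reaction energy of -43.0 kcal/mol at ωB97M-V/def2-TZVP//B3LYP-D3(BJ)/def2-SVP in the gas phase, in electronic energy, between the separate, relaxed molecules of the two sides. The blind forecast of -29.0 kcal/mol for the reaction energy in electronic energy between the separate, relaxed molecules of the two sides at ωB97M-V/def2-TZVP//B3LYP-D3(BJ)/def2-SVP in the gas phase was 14.0 kcal/mol too high.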